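Notes for later. The first reaction is `C#[C:5][C:2]#[C:3]C=O>>[CH-]=[C:5]1[C+:2]=[C:3]1C=O` and the second reaction is `O=C1[O:10][C@H:4]2C[C@@H:7]12>>O=C1[O+:10]=[C-:4]C[CH2:7]1`.

Start with the first reaction. What goes in is `C#[C:5][C:2]#[C:3]C=O`, an open chain of five carbons with an oxygen at one end. Reading from the left: a terminal alkyne carbon with its hydrogen is triply bonded to C5. C5 is singly bonded to C2, C2 is triply bonded to C3, and C3 carries the aldehyde group. It is a diynal: two triple bonds in a row, capped by a formyl group, with no ring and no stereocentre anywhere. The whole molecule has two bonds to hydrogen, one on the terminal alkyne carbon and one on the aldehyde carbon, and neither hydrogen bears a label.

Now the change. C3-C5 forms, and it is the one new bond. C3 and C5 are both bonded to C2 already, and joining them closes a triangle of C5, C2 and C3. At the saddle point the reacting atoms form a ring of three atoms. C3-C2 drops from a triple bond to a double bond. The triple bond from C5 out to the terminal carbon is drawn double in `[CH-]=[C:5]1[C+:2]=[C:3]1C=O`, where it points out of the ring. Nothing in the chain is cut. New at the end are a three-membered ring of carbons and a pair of formal charges. The positive charge is on C2 and the negative one on the terminal carbon, which keeps its hydrogen. The aldehyde group stays on C3, untouched.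

All barriers here stand at ωB97M-V/def2-TZVP on geometries from B3LYP-D3(BJ)/def2-SVP in the gas phase; each barrier is counted from the minimum at the reactant end of the path. Zero-point and thermal terms come from a frequency calculation at B3LYP-D3(BJ)/def2-SVP, at 298.15 K. The first reaction's barrier in kcal/mol: electronic energy 53.7; with zero-point energy 51.7; enthalpy 51.6; free energy (harmonic, 1 atm) 51.8; free energy (low modes after Grimme, 1 M) 51.7.

The second reaction starts from `O=C1[O:10][C@H:4]2C[C@@H:7]12`. It is a bicyclic lactone: a four-membered ring holding the ester group is fused to a three-membered ring of carbons. O10 is the ring oxygen, bonded to the carbonyl carbon on one side and to C4 on the other. C4 carries H4. C7 carries one hydrogen of its own and is bonded to the carbonyl carbon. An unlabelled methylene group bridges C4 and C7 and completes the carbocycle. C4 and C7 are both marked as stereocentres. Bonds to hydrogen come to four: one on C4, one on C7, two on the methylene group.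

The bond shared by the two rings is C4-C7, and it breaks. With the shared bond gone, the two rings merge into one. C4-H4 breaks and C7-H4 forms, which takes the hydrogen from one carbon to its neighbour. O10-C4 rises to a double bond. Three of the four named atoms form a ring at the saddle point, and one changing bond lies outside it. The product `O=C1[O+:10]=[C-:4]C[CH2:7]1` is a single five-membered ring. Going round it: carbonyl carbon, O10, C4, the old methylene group, C7. C7 ends as a methylene group too. The drawing of the product marks no stereocentre. C4 ends with no hydrogen and a formal negative charge, next to O10 with a formal positive charge.

The barrier of the second reaction, kind by kind, in kcal/mol: 56.7 (electronic energy), 53.6 (with zero-point energy), 53.5 (enthalpy), 53.6 (free energy, harmonic, 1 atm), 53.6 (free energy, low modes after Grimme, 1 M). A move of the standard state from 1 atm to 1 M changes neither free-energy barrier: one species goes in and one saddle point comes out in each reaction. The low modes' treatment after Grimme moves the first reaction's barrier by -0.1 and the second's by 0.0 kcal/mol in the last step, apart from the standard state.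

Side by side, off the drawings. Alike: each reaction begins with one uncharged molecule that bears a carbonyl group, and each ends with one molecule drawn with a plus and a minus. No atom is added and none leaves. A three-membered ring of carbons turns up in both. Not alike: the diynal is an open, unsaturated chain that closes its small ring, while the lactone is a saturated bicycle that opens one. In the diynal's product both formal charges are on carbon, with a ring carbon between them. In the lactone's product they are on an oxygen and a carbon that are direct neighbours. The lactone has stereocentres to give up and the diynal has none.

On the hydrogen question, one or more of the bonds that form or break in the second reaction end at a hydrogen atom, in the first reaction none does; both start from one molecule and end as one. For the ring closure of the diynal and the hydrogen shift of the lactone, adding zero-point energy moves the second reaction's barrier by -3.1 and the first reaction's by -2.0 kcal/mol: the second reaction's step is the lower by 1.1 kcal/mol. Counting bonds to hydrogen off the drawings gives two in the diynal and four in the lactone, and in the calculation the first reaction has two modes above 2,500 cm-1 in the reactant and two at the saddle point; the second has four and three; in both the first count equals the number of bonds to hydrogen atoms. H4 leaves C4 when C4-H4 breaks, and by the computed split the modes above 2,500 cm-1 move the first reaction's barrier by 0.0 and the second's by -4.7 kcal/mol: the second reaction's part is the lower by 4.7 kcal/mol; all other modes together move the first's by -2.0 and the second's by +1.6 kcal/mol. In the pair of diynal and lactone, the zero-point step is the lower where a hydrogen is among the atoms whose bonds form or break, as in 79 of 100 pairs of this kind. The modes above 2,500 cm-1 are the stretches of the bonds to hydrogen; in the second reaction the hydrogen whose bond breaks has no such stretch at the saddle point, and that stretch's zero-point energy comes off the barrier. Now the diynal among its relatives: among the 665 reactions from one molecule with no hydrogen among the atoms whose bonds form or break, whose changing bonds close a ring of three, the zero-point step has a median of -1.8 and its first and last tenth at -2.6 and -1.0 kcal/mol: the first reaction's, -2.0 kcal/mol, lies between these two tenths. Then the lactone among its own relatives: -3.1 kcal/mol is the second reaction's zero-point step; the 830 reactions from one molecule, where a hydrogen goes from carbon to carbon, have a median of -3.7, with the first tenth at -5.2 and the last at -2.7 kcal/mol: it lies between the two tenths. Back to ring closure against ring opening: in electronic energy the second reaction's barrier is the higher by 3.0 kcal/mol, in free energy (low modes after Grimme, 1 M) by 1.9 kcal/mol: the gap has shrunk by 1.1 kcal/mol.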